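In `C1C[N+:7]([O-:1])=[CH:9]C1.CN(C)[C:6]#[N:8]>>CN(C)[C:6]1=[N:8][C@@H:9]2CCC[N:7]2[O:1]1`, the atoms that react carry these groups as drawn: C9 bears one hydrogen and a ring methylene group, N7 bears a second ring methylene group and O1, and C6 bears a dimethylamino group, while N8 bears nothing beyond C6. As drawn, from left to right, this step is a 1,3-dipolar cycloaddition of a nitrone to a nitrile. The nitrone `[O-:1][N+:7]1=[CH:9]CCC1` is a ring of five atoms: N7, C9 and three methylene groups. N7 carries the formal positive charge, O1 carries the formal negative charge, and C9-N7 is drawn as a double bond. O1, N7 and C9 are the reacting atoms of this molecule. The nitrile `CN(C)[C:6]#[N:8]` is an open chain: two methyl groups stand on one amine nitrogen, which is joined to C6, and N8-C6 is drawn as a triple bond, with N8 at the end of the chain. The amine nitrogen takes no part in the bonds that change. Two bonds form: C9-N8 joins the ring carbon to the terminal nitrogen, and O1-C6 joins the oxygen to the carbon bearing the dimethylamino group. C9-N7 drops to a single bond, and N8-C6 drops from a triple to a double bond. At the saddle point the reacting atoms form a ring of five atoms. The product `CN(C)[C:6]1=[N:8][C@@H:9]2CCC[N:7]2[O:1]1` holds a new ring of five atoms, made up of O1, C6, N8, C9 and N7, which shares C9 and N7 with the original ring. In it, C6 bears the dimethylamino group, O1 and a double bond to N8; C9 bears one hydrogen and is drawn with a defined configuration; N7 and O1 carry no formal charge. Geometries from B3LYP-D3(BJ)/def2-SVP; on them electronic energies in the gas phase, barriers from the separated molecules. 8.9 kcal/mol at M06-2X/def2-TZVP, 7.4 kcal/mol at ωB97M-V/def2-TZVP: this step's barrier moves by -1.5 kcal/mol between the two. Among the 49 steps of its class computed alike the median move is -1.3 kcal/mol; between -1.9 kcal/mol and -0.8 kcal/mol lie eight of ten: this step lies inside that span. In eight of ten or more of these steps the class's median, added to the barrier at M06-2X/def2-TZVP, gave the barrier at ωB97M-V/def2-TZVP to within 0.6 kcal/mol: on a next step of the class computed alike allow for that much. For this step too the sum came within the allowance: 7.6 kcal/mol, 0.2 kcal/mol from its barrier at ωB97M-V/def2-TZVP; with nothing added the two barriers lie 1.5 kcal/mol apart; this step is one of the 49 steps counted.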